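How far along its path does the saddle point of this step lie, and how does that compare with other steps of its kind?

Start at the reactant end of the path, before any bond has started to change, with the reaction as drawn: `C/[CH:2]=[O+:7]/[O-:6].CC(C)/[CH:8]=[CH:1]/[N+](=O)[O-]>>CC(C)[C@H:8]1[C@@H:2](C)[O:7][O:6][C@@H:1]1[N+](=O)[O-]`.

As drawn, from left to right, this step is a 1,3-dipolar cycloaddition of a carbonyl oxide to an alkene.

Take the two molecules one at a time. The carbonyl oxide is `C/[CH:2]=[O+:7]/[O-:6]`. Its chain of three atoms runs C2, O7, O6: C2 is joined to O7 by a double bond, and O7 is joined to O6 by a single bond. O7 carries the formal positive charge and O6 the formal negative charge. C2 carries one hydrogen and a methyl group, and as drawn the methyl group and O6 stand trans across the C2-O7 double bond.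

The alkene is `CC(C)/[CH:8]=[CH:1]/[N+](=O)[O-]`. C8 and C1 are joined by the double bond, and each carries one hydrogen. C8 bears an isopropyl group, whose central carbon holds two methyl groups. C1 bears a nitro group, whose nitrogen is attached directly to C1. As drawn, the isopropyl and nitro groups stand trans across the C8-C1 double bond.

Now read across the arrow to the single molecule on the right: `CC(C)[C@H:8]1[C@@H:2](C)[O:7][O:6][C@@H:1]1[N+](=O)[O-]`. Two bonds form. C2-C8 forms between the carbon of the oxide and the alkene carbon with the isopropyl group. O6-C1 forms between the end oxygen of the oxide and the alkene carbon with the nitro group. C2-O7 drops to a single bond, and C8-C1 drops to a single bond. The bond between the two oxygens stays in place, and the formal charges on O7 and O6 are gone.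

The product holds a five-membered ring, which runs C8, C2, O7, O6, C1 and back to C8. Its two oxygens are neighbours. The methyl group stays on C2, the isopropyl group on C8 and the nitro group on C1, and each of these three carbons keeps one hydrogen and is drawn with a defined configuration. The transition state between these two ends has the exo shape.

Counted from the complex of the two partners, the energies are electronic, at B3LYP-D3(BJ)/def2-SVP in the gas phase; how far a bond has come is measured by the share made of its change in Wiberg bond order from end to end of the path.

This step's barrier is 2.6 kcal/mol and its reaction energy -50.7 kcal/mol.

The saddle point in numbers: C2-C8 2.30 Å (bond order 0.27) and O6-C1 2.23 Å (bond order 0.24).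

The 66 steps of its class, computed alike, have a median of 21% for how far the two forming bonds have come at the saddle point, and eight of ten lie between 17% and 27%; here it is 22% on the mean: this step lies inside that span.

Of these steps the half with a reaction energy of -52.5 kcal/mol or under has its saddle points at a median of 20%, the other half at 25%: in this class the bonds have come less far at the saddle points of the more downhill steps; this step is of the less downhill half.

Three classes, computed alike and ordered by their median reaction energies, each with that median and, behind it, the median of how far the bonds have come at its saddle points: this step's own class, 66 steps: -52.5 kcal/mol, 21%; 202 steps of the kind a 1,3-dipolar cycloaddition of an azimine to an alkene: -29.3 kcal/mol, 39%; 167 steps of the kind a [2+2] cycloreversion of a beta-lactone to a ketene and a carbonyl compound: +25.3 kcal/mol, 62%.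

In this step's class the bonds have come within 6 points of the class's median in eight of ten or more of the steps: so much to allow for on a next step of the class; less far the more downhill that next step is.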